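Student: What happens when these two molecules meet, which bonds change, and how hard is the step for them?

Tutor: Take it slowly and begin with the drawing: `C/[N+:3]([CH2-:5])=[CH:1]\C#N.N#CC[N:9]=[CH2:8]>>C[N:3]1[CH2:5][N:9](CC#N)[CH2:8][C@H:1]1C#N`. Let us name the two molecules: partner A is `[CH2-:5]/[N+:3](C)=[CH:1]/C#N`, which bears C1, N3 and C5, and partner B is `[CH2:8]=[N:9]CC#N`, which bears C8 and N9. Now look at the groups around the reacting atoms. In partner A a cyano group sits on C1, and N3 carries a methyl group and a formal plus charge. C5 is a methylene end with a formal minus charge. In partner B, C8 is a methylene end joined by a double bond to N9, and N9 carries a cyanomethyl group.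

The step drawn here, read from left to right, is a 1,3-dipolar cycloaddition of an azomethine ylide to an imine.

The product shows what has to change. C1-C8 and C5-N9 are the two bonds that form, and C1-N3 and C8-N9 each drop to a single bond. The product is drawn as a five-membered ring. That leaves several open questions. How long are the new bonds at the saddle point? How far has each come, and where does that point lie on the path?

The optimised structure has 2.21 Å for C1-C8 and 2.36 Å for C5-N9 at the transition state, and it shows a single imaginary frequency of 295i cm-1. At the product end we find C1-C8 at 1.56 Å at the product end of the path and C5-N9 at 1.48 Å. For the next numbers, the bond orders are of Wiberg's kind, in the IAO basis and the charges are IAO charges, at B3LYP-D3(BJ)/def2-SVP. The forming bonds carry a bond order of 0.36 for C1-C8 at the transition state and a bond order of 0.26 for C5-N9. Inside the partners, the calculation has a bond order of 1.58 for C8-N9 and a bond order of 1.45 for C5-N3. The two forming bonds have made 32% of their change in bond order on average, and the transition state is early.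

Which partner gives electrons to which? At the saddle point, partner A has given up 0.20 e of charge at the transition state, and partner B has taken up 0.20 e of charge at the transition state. Among the frontier orbitals, the gap from the HOMO of partner B to the LUMO of partner A at B3LYP-D3(BJ)/def2-SVP, 6.2 eV, is larger than the gap from the HOMO of partner A to the LUMO of partner B at B3LYP-D3(BJ)/def2-SVP, 4.3 eV.

So how high is the climb?

Unless the sentence names something else, read every energy as electronic energy at ωB97M-V/def2-TZVP on geometries from B3LYP-D3(BJ)/def2-SVP in the gas phase and every barrier as measured from the separated molecules. From the complex, the step has a barrier that comes to 5.9 kcal/mol in electronic energy above the complex of the two partners at ωB97M-V/def2-TZVP//B3LYP-D3(BJ)/def2-SVP in the gas phase. The same saddle point also carries a barrier that comes to -0.8 kcal/mol in electronic energy above the separated molecules at ωB97M-V/def2-TZVP//B3LYP-D3(BJ)/def2-SVP in the gas phase.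

Counted from the separated molecules this barrier is negative: the two first bind to a complex 6.7 kcal/mol below them, and the saddle point still lies below where they started.

What does it cost to bend each partner into shape? Here, the electronic distortion energy of partner A at B3LYP-D3(BJ)/def2-SVP in the gas phase, 9.5 kcal/mol, is larger than that of partner B, 8.4 kcal/mol. The two bent partners then meet with an electronic interaction energy of -21.4 kcal/mol between the two distorted partners at the transition state at B3LYP-D3(BJ)/def2-SVP in the gas phase.

And where does the step end? The ring closes with a reaction energy that comes to -55.3 kcal/mol in electronic energy between the separate, relaxed molecules of the two sides at ωB97M-V/def2-TZVP//B3LYP-D3(BJ)/def2-SVP in the gas phase.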